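Which bonds change when nitrous oxide meets this alkyne, and what sits at the reacting atoms?

Let us begin with the groups on those atoms, in the reaction as drawn: `[N-:3]=[N+:9]=[O:2].C[C:7]#[C:8]c1ccccc1Cl>>C[c:7]1[n:3][n:9][o:2][c:8]1-c1ccccc1Cl`. A methyl group sits on C7 and a phenyl ring sits on C8, and that phenyl ring carries a chlorine atom on the carbon next to the one bonded to C8. The step drawn here, read from left to right, is a 1,3-dipolar cycloaddition of nitrous oxide to an alkyne. Nitrous oxide is drawn as a chain of three atoms, with N9 in the middle bearing a positive formal charge, N3 at one end bearing a negative formal charge, and O2 at the other end bearing none. In the alkyne, a triple bond joins C7 and C8. Two new bonds form: O2-C8 and N3-C7. The product is a ring of five atoms, running C7, N3, N9, O2, C8. C8-C7, drawn triple in the alkyne, is a ring bond in the product, and O2-N9 and N9-N3, each drawn double in nitrous oxide, are ring bonds there as well. The product carries no formal charges.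

Every barrier here is an electronic energy at B3LYP-D3(BJ)/def2-SVP; each barrier stands above the separated molecules; the geometries are those optimised in the gas phase, and a solvent model enters by single-point energies on them. From a conductor-like polarizable continuum model of acetonitrile to the SMD (solvation model based on density) continuum model of acetonitrile this step's barrier goes from 26.0 kcal/mol to 25.3 kcal/mol: a change of -0.7 kcal/mol. Among the steps counted for the class, 99 in all, the shifts centre on a median of -1.1 kcal/mol, with eight of ten inside -1.2 kcal/mol to -0.7 kcal/mol; this step belongs to those counted and lies at the upper edge of that span. Where a further step of this class comes in, to get the barrier in the SMD model of acetonitrile, take 1.1 kcal/mol off the one in the conductor-like model of acetonitrile; the margin on that is 0.4 kcal/mol (so far does the span reach from its median); the margin takes up the spread of the shift: how near a continuum model comes to a real solvent is another matter. Worked through for this step, 26.0 kcal/mol less 1.1 kcal/mol equals 24.9 kcal/mol, and the calculation in the SMD model of acetonitrile has 25.3 kcal/mol; the gap, 0.4 kcal/mol, lies inside the margin; had nothing been taken off, 0.7 kcal/mol would lie between the two.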